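At the reactant end of the path stand `C[CH:1]=[N+:7]=[N-:6]` and `C/[CH:9]=[CH:3]\C=O`, and nothing is taken on trust until each atom has been read off. The step to test is this one: `C[CH:1]=[N+:7]=[N-:6].C/[CH:9]=[CH:3]\C=O>>C[C@H:1]1[N:7]=[N:6][C@H:3](C=O)[C@@H:9]1C`. The step drawn here, read from left to right, is a 1,3-dipolar cycloaddition of a diazo compound to an alkene.

In the diazo compound, C1 carries a methyl group and a hydrogen and is doubly bonded to N7, which is doubly bonded to N6; N7 bears the formal positive charge, N6 the formal negative charge. In the alkene, C9 carries a methyl group, C3 carries the carbonyl group, and a double bond joins the two. The two ends of that double bond are thus unlike, and the drawing joins N6 to C3 and C1 to C9. Two bonds form: C1-C9 and N6-C3. C1-N7 drops to a single bond, and so does C9-C3. N7 and N6 stay joined, and both formal charges are gone. The drawn product has a ring of five atoms: C1, N7, N6, C3 and C9. The methyl groups stay on C1 and C9, the carbonyl group on C3.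

The drawing settles the atoms. Every figure from here on comes from the calculation, on these terms: energies are given in electronic energy at B3LYP-D3(BJ)/def2-SVP in the gas phase and a barrier is counted from the complex of the two partners, unless something else is named. The bond orders are of Wiberg's kind, in the IAO basis.

How wide, then, are the gaps between C1 and C9 and between N6 and C3 partway up? 25% of the way along the stretch of the path in which the bonds change, the electronic energy at B3LYP-D3(BJ)/def2-SVP in the gas phase lies 9.8 kcal/mol above the complex of the two partners; C1-C9 measures 2.28 Å (bond order 0.25), N6-C3 measures 2.58 Å (0.12).

A sceptic wants the saddle point pinned down. Where does the transition state lie? The transition state lies at 35% of the stretch of the path in which the bonds change. Which of the two new bonds, C1-C9 or N6-C3, has come further there? At the transition state, C1-C9 is further along than N6-C3. And how far have the two come as a pair? The two forming bonds have made 31% of their change in bond order at the transition state, on average: by that measure (under 40% early, over 60% late) it is early; where it lies on the way, in per cent of the stretch, is another measure.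

How high is that saddle point? The calculation gives a barrier that comes to 10.9 kcal/mol above the complex of the two partners, in electronic energy at B3LYP-D3(BJ)/def2-SVP in the gas phase. A second calculation sets beside it a barrier that comes to 12.3 kcal/mol above the complex of the two partners, in electronic energy at ωB97M-V/def2-TZVP//B3LYP-D3(BJ)/def2-SVP in the gas phase.

Do C1-C9 and N6-C3 change together, or one after the other? Along the path N6-C3 lags behind C1-C9. The path runs in one stage.

How short has N6-C3 become, and what of C1-C9, at the close of the stretch? 98% of the way along the stretch of the path in which the bonds change, the electronic energy at B3LYP-D3(BJ)/def2-SVP in the gas phase lies 17.6 kcal/mol below the complex of the two partners; C1-C9 measures 1.56 Å (bond order 0.95), N6-C3 measures 1.69 Å (0.83). At 98% of that stretch the path is not yet at its end: the energy there lies 5.5 kcal/mol above the minimum at the product end of the path. The step as a whole has a -23.1 kcal/mol reaction energy between the minima at the two ends of the path, in electronic energy at B3LYP-D3(BJ)/def2-SVP in the gas phase. This step's reaction energy is better taken from ωB97M-V/def2-TZVP, which on the same geometries gives -32.3 kcal/mol.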